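The bonds to be made and broken are read from `CO[B:1](OC)[CH2:7]/[CH:4]=[CH:3]\C.FC[CH:2]=[O:8]>>CO[B:1](OC)[O:8][C@H:2](CF)[C@H:3](C)[CH:4]=[CH2:7]`: C3-C2 forms between an alkene carbon of the one molecule and the carbonyl carbon of the other, B1-O8 forms between boron and the carbonyl oxygen, and C7-B1 breaks. The boron compound carries two methoxy groups and the methylene carbon C7 on B1; C7 is joined to C4, and C4 is double-bonded to C3, which bears a methyl group. Across that double bond, the methyl group and C7 stand on the same side as drawn. The other molecule is fluoroacetaldehyde: its carbonyl carbon C2 bears a hydrogen and a fluoromethyl group, and O8 is its oxygen. In the same step, C3-C4 drops to a single bond, C4-C7 rises to a double bond and O8-C2 drops to a single bond. At the saddle point the reacting atoms form a ring of six atoms, in the boat form. In the product, B1 bears three oxygen atoms, C2 and C3 are stereocentres, and C7 is the methylene end of a vinyl group on C3. For this reaction's class there is a card (a summary in numbers, counted over reactions of one class), made from 37 reactions that we computed ourselves; as drawn, each is an allylboration of an aldehyde; without exception they pair 2-allyl-1,3,2-dioxaborolane with an aliphatic aldehyde, or a dimethyl allylic boronate with an aliphatic aldehyde or oxazole-2-carbaldehyde; of each the card counts the path that passes through a boat-shaped saddle point. The level is ωB97M-V/def2-TZVP//B3LYP-D3(BJ)/def2-SVP in the gas phase, the energies are electronic, and a barrier counts from the separated molecules. The card's median barrier is 11.7 kcal/mol, and eight of ten of its barriers lie between 9.1 kcal/mol and 14.3 kcal/mol. As an estimate for a member left out, the median of the others has a mean absolute error of 1.8 kcal/mol; for 62% of the members it lies within two kcal/mol. The estimate for this reaction is 11.7 kcal/mol: the median of the members beside it. This reaction's barrier from the calculation itself is 11.6 kcal/mol. This reaction's barrier falls inside the span of eight of ten of the card's barriers. The estimate is 0.1 kcal/mol too high; this miss is smaller than the card's mean error, 1.8 kcal/mol. At the saddle point, for C3-C2 eight of ten of the card's reactions have 2.22 Å to 2.38 Å, the card estimates 2.27 Å, and the calculation gives 2.28 Å; for B1-O8 eight of ten of the card's reactions have 1.52 Å to 1.62 Å, the card estimates 1.56 Å, and the calculation gives 1.57 Å; for C7-B1 eight of ten of the card's reactions have 1.72 Å to 1.81 Å, the card estimates 1.77 Å, and the calculation gives 1.77 Å.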